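On seeing `CC(OC(=O)N[C@H](C(=O)Nc1scc(-c2cc(C)n(c2C)C)n1)[N:1]([C@H](C(O)=O)C(C)C)CCC[CH2:3][Br:4])(C)C>>c1sc(nc1-c1c(n(c(C)c1)C)C)NC(=O)[C@H]([N+:1]1([C@H](C(=O)O)C(C)C)[CH2:3]CCC1)NC(=O)OC(C)(C)C.[Br-:4]`, the forecaster reasoned that charge separation should be the costly part, since a neutral molecule would become an ion pair in the gas phase. As drawn, the step is a cyclisation in which an amine expels bromide from its own chain. A sceptic asks next what the attacking atom is worth. The forecaster judged N1 a poor nucleophile. It reasoned that the branched valine-type carbon and the aminal carbon on N1 should hinder the attack. It argued that electron-withdrawing neighbours should also lower the availability of the lone pair. A poor nucleophile should raise the barrier and give a later transition state, the forecaster inferred.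

Does anything pull the other way? The forecaster assumed that closing the ring should cost little entropy and that backside attack should be reachable. It reasoned that the acid proton and the amide and carbamate hydrogens could reach the departing bromide, and that this internal help should remove a good part of the charge penalty. The forecaster expected a late transition state, with the bromide well stretched and the new nitrogen-carbon bond fairly advanced. From these effects the forecaster inferred one figure for the barrier and one distance for each changing bond.

What does the step cost, and how high is its barrier? Both geometries and energies were taken from OrbMol v2, which is a neural network potential. Throughout, counting starts at the path's first minimum, with gas-phase free energy (Grimme's treatment of low modes, at 298 K and 1 atm). This step carries an 8.0 kcal/mol reaction energy between the two end minima, with the products still together as an ion pair. And the height? The ring closure has to clear a 30.5 kcal/mol barrier. The blind forecast of 25.0 kcal/mol for the barrier came out 5.5 kcal/mol too low. The barrier rests on one starting conformer.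

How much of each changing bond is present at the transition state? Bond orders are Wiberg values, computed with GFN2-xTB. The computed structure shows N1-C3 with a bond order of 0.36 in the transition state and C3-Br4 with a bond order of 0.50. What distances go with those numbers? For the bond to bromine, the reactant has C3-Br4 measuring 1.95 Å at the reactant end and the saddle point has C3-Br4 measuring 2.58 Å at the transition state. The forecast of 2.60 Å for C3-Br4 ended up 0.02 Å too long. The nitrogen side remains to be checked: the product has N1-C3 at 1.54 Å at the path's product end, and the saddle point has N1-C3 measuring 1.98 Å at the saddle. The guess of 2.05 Å for N1-C3 ended up 0.07 Å too long. The potential approximates ωB97M-V/def2-TZVPD. The reaction energy is uphill only because nothing solvates the ions in the gas phase: in a polar solvent such a ring closure runs downhill, to the ammonium salt.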